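`CC(C)(C)[C@@H:1]1[CH:5]=[CH:2][CH2:3][S:6]1(=O)=O>>CC(C)(C)/[CH:1]=[CH:5]/[CH:2]=[CH2:3].O=[S:6]=O`

`N#Cc1cccc([C@@H:1]2[CH:5]=[CH:2][CH2:3][S:6]2(=O)=O)c1>>N#Cc1cccc(/[CH:1]=[CH:5]/[CH:2]=[CH2:3])c1.O=[S:6]=O`

The two reactions shown share their class: either one, taken from left to right as drawn, is a cheletropic loss of sulfur dioxide from a 3-sulfolene to a diene.

One group is all that differs between the two structures: the tert-butyl member has a tert-butyl group on C1, and the 3-cyanophenyl member has a 3-cyanophenyl group there. On the left-hand side of each reaction stands a single molecule, a five-membered ring of one sulfur and four carbons, with two oxygens on the sulfur. On the right-hand side stand two molecules: an open-chain diene carrying the group, and sulfur dioxide. Around the ring the atoms run C1, C5, C2, C3, S6, with S6 bonded to both C1 and C3. C1-S6 breaks. C3-S6 breaks. S6 with its two oxygens is the sulfur dioxide of the right-hand side. The ring's one carbon-carbon double bond lies at C5-C2. C5-C2 drops to a single bond, C1-C5 rises to a double bond, and C2-C3 rises to a double bond. The diene chain reads C1, C5, C2, C3, with C3 as a methylene end.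

The changed group sits directly on C1, an atom whose bonds change, on both sides: in the ring C1 is bonded to S6 and C5, and in the diene it is the chain end opposite C3. C3, the other carbon bonded to S6 on the left-hand side, carries no such group. In the tert-butyl group, the atom on C1 is a carbon bearing three methyl groups. In the 3-cyanophenyl group, it is a benzene ring carbon, and the cyano group stands meta to that carbon.

Reactants and products keep their gas-phase structures, and the solvent model is applied to these in a single-point calculation; reaction energies are ranked with their signs, the more negative being the lower, and not ranked at 1.0 kcal/mol or less apart; both reaction energies are defined alike: the difference between the separate, relaxed molecules of the two sides, with the left-hand side subtracted; the reaction energies compared are electronic ones, from the single level B3LYP-D3(BJ)/def2-SVP.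

The reaction energies in the gas phase are 8.7 kcal/mol (the tert-butyl member) and 3.3 kcal/mol (the 3-cyanophenyl member); the difference comes to 5.4 kcal/mol, and the lower value belongs to the 3-cyanophenyl member.

In a conductor-like polarizable continuum model of acetonitrile the reaction energy of the tert-butyl member is 11.6 kcal/mol and that of the 3-cyanophenyl member 6.4 kcal/mol; the difference comes to 5.2 kcal/mol, and the lower value belongs to the 3-cyanophenyl member.

Subtracting the tert-butyl member's reaction energy from the 3-cyanophenyl member's gives the energy of a formal exchange: the 3-cyanophenyl member's reaction forwards, the tert-butyl member's backwards.

From the gas phase to the conductor-like model of acetonitrile, +2.9 kcal/mol is the shift of the tert-butyl member's reaction energy and +3.1 kcal/mol that of the 3-cyanophenyl member's; with its sign, the difference is -5.4 kcal/mol before and -5.2 kcal/mol after the change, 0.2 kcal/mol apart.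

The count for this class covers 365 pairs built from 285 reactions: the median sizes are 3.2 kcal/mol for the shift of a reaction energy and 0.5 kcal/mol for the change of a difference; in eight pairs out of ten the change stays at 0.9 kcal/mol or less; 269 pairs can be ranked in the gas phase, and in the conductor-like model of acetonitrile the ranking is unchanged in 258, reversed in none and lost, as too close, in 11; this pair was itself counted.

If the pair is a new one of this class, estimate the difference in the conductor-like model of acetonitrile by the one in the gas phase; eight times out of ten the two lie within 0.9 kcal/mol; the ranking is kept in 258 of 269 ranked pairs; one reaction energy alone shifts by 3.2 kcal/mol in the median, at least double the 0.5 kcal/mol of a difference; the accuracy of the continuum model is not what these counts test.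

This pair's own difference changes by 0.2 kcal/mol between the two settings, within the rule's 0.9 kcal/mol; the 3-cyanophenyl member stays the lower member, in the gas phase and in the conductor-like model of acetonitrile.

How often such an estimate holds was counted on some computed cases of the class; for further cases it may hold less often.

With the geometries unchanged, a better level, ωB97M-V/def2-TZVP, gives gas-phase reaction energies of +16.0 kcal/mol for the tert-butyl member and +13.3 kcal/mol for the 3-cyanophenyl member.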